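Question: which bonds have to be made and broken in the step `Fc1cc(F)cc(-c2cc[n:1][c:7]([N:8]=[N+:9]=[N-:2])c2)c1>>Fc1cc(F)cc(-c2cc[n:1]3[n:2][n:9][n:8][c:7]3c2)c1`, and what becomes of its barrier?

As drawn, from left to right, this step is an azide-tetrazole ring closure.

The bond to be made is N1-N2, and the drawing shows none that breaks. N1 is the ring nitrogen of a pyridine; in the reactant it carries no substituent, and its two neighbours are C7 and a ring carbon bearing hydrogen. N2 is the terminal nitrogen of an azide group, whose chain runs from N8 through N9 to N2, with a formal positive charge on N9 and a formal negative charge on N2. C7 is the ring carbon next to N1, and it holds the azide group through C7-N8. The pyridine has one further substituent, a difluorophenyl group on the ring carbon para to N1, with each of its two fluorine atoms meta to the link between the two rings.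

The new N1-N2 bond closes a five-membered ring of N1, N2, N9, N8 and C7, fused to the six-membered ring through the shared atoms N1 and C7. N1 now has three ring neighbours: N2, C7 and the carbon bearing hydrogen. C7-N8 gains double-bond character. N9-N2, drawn as a double bond in the reactant, becomes a bond of the new ring. The product is drawn with no formal charges.

Barriers are told in electronic energy, at B3LYP-D3(BJ)/def2-SVP; a solvent model enters by single points alone, on the geometries optimised in the gas phase; barriers are heights above the reactant at its lowest located minimum. This step's barrier is 20.8 kcal/mol in the gas phase and 20.0 kcal/mol in a conductor-like polarizable continuum model of toluene, a shift of -0.8 kcal/mol with the change of medium. Taking the 414 counted steps of the class together, the median shift of the barrier is -0.6 kcal/mol; eight of ten lie between -0.9 kcal/mol and -0.2 kcal/mol; this step belongs to those counted and lies within that span. If a further step of this class is in question, the barrier in the gas phase less 0.6 kcal/mol serves as the estimate of the one in the conductor-like model of toluene; that estimate has a margin of 0.4 kcal/mol (so far does the span reach from its median); the margin is as wide as the shift scatters in the class and says nothing of a model's accuracy; the margin of this class is larger than half of its median shift (0.4 kcal/mol against 0.6 kcal/mol): in eight of ten counted steps the barrier shifts the same way, by -0.9 kcal/mol at one end and -0.2 kcal/mol at the other. With this step's own numbers the rule reads 20.8 kcal/mol less 0.6 kcal/mol, or 20.2 kcal/mol; computed in the conductor-like model of toluene, the barrier is 20.0 kcal/mol; the two lie 0.2 kcal/mol apart, inside the margin; had nothing been taken off, 0.8 kcal/mol would lie between the two.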